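`C[CH2:2]C.N[NH:3][CH:1]=O`

Let us start with what both reactions share. The partner is `N[NH:3][CH:1]=O` in each, and the same four bonds change: C2-C1 forms, H2-N3 forms, C2-H2 breaks and N3-C1 breaks. H2 moves from C2 to N3, the formyl carbon C1 moves from N3 to C2, and `NN` comes away as one of the products. In each reaction the reacting atoms form a ring of four atoms at the transition state.

Now we write down the one change. In `C[CH2:2]C`, C2 carries a hydrogen beside H2; in `C[CH:2](C)C`, C2 carries a methyl group beside H2. The products are then `C[CH:2](C)[CH:1]=O` and `C[C:2](C)(C)[CH:1]=O`. The varied group sits directly on a reacting atom: C2 takes up one bond and gives up another.

What does that do to the barrier? What happens at C2 itself? And where does each reaction end? Barriers are counted from the complex of the two partners; unless something else is named they are given in electronic energy, in the gas phase, at ωB97M-V/def2-TZVP//B3LYP-D3(BJ)/def2-SVP. In the calculation, from the hydrogen member to the methyl member the barrier in electronic energy above the complex of the two partners at ωB97M-V/def2-TZVP//B3LYP-D3(BJ)/def2-SVP in the gas phase goes up by 1.3 kcal/mol, from 81.9 kcal/mol to 83.2 kcal/mol.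

We turn to the transition states. By bond order is meant the Wiberg bond order in the IAO basis, by charge the IAO charge, at B3LYP-D3(BJ)/def2-SVP. The bonds to ask about next are the two at C2. How does C2-H2 stand against C2-C1? At the transition state of the hydrogen member, C2-C1 is less advanced than C2-H2, and C2-H2 is further along than C2-C1 at the transition state of the methyl member. And N3-C1, the bond that breaks at C1? At the transition state of the hydrogen member, N3-C1 is less advanced than C2-H2, and at the transition state of the methyl member, N3-C1 is less advanced than C2-H2. Now we set the two bonds at C1 against each other. N3-C1 and C2-C1 are about equally far along at the transition state of the hydrogen member, and at the transition state of the methyl member, N3-C1 and C2-C1 are about equally far along.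

Where on the path do these structures stand? The transition state is central in both members. We can put several further quantities side by side. The two members are about the same in the mean share of their change in bond order that the four forming and breaking bonds have made, the charge on H2, the charge on N3, the charge on C1 and the synchronicity, all at the transition state.

Back to the atom that carries the group: what charge sits on C2? The charge on C2 at the transition state of the methyl member, -0.16 e, is more positive than that at the transition state of the hydrogen member, -0.32 e.

Where does each step end? The reaction energy in electronic energy between the minima at the two ends of the path at ωB97M-V/def2-TZVP//B3LYP-D3(BJ)/def2-SVP in the gas phase for the methyl member, 16.5 kcal/mol, is higher than that for the hydrogen member, 14.7 kcal/mol.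

We finish with the barriers from the method that gave the structures. The calculation has a barrier for the hydrogen member of 79.6 kcal/mol in electronic energy above the complex of the two partners at B3LYP-D3(BJ)/def2-SVP in the gas phase. Beside it stands a barrier for the methyl member of 80.7 kcal/mol in electronic energy above the complex of the two partners at B3LYP-D3(BJ)/def2-SVP in the gas phase.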